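In `O=C(C(F)(F)F)[C:7]1=[CH:2][CH:1]=[CH:8][CH2:5][S:6](=O)(=O)[CH2:4]1` the sulfur S6 carries two oxygens and is bonded to two methylene carbons, C4 and C5, within a seven-membered ring. C4 is attached to C7, the ring carbon that bears the trifluoroacetyl group. C5 is attached to C8, which is doubly bonded to C1. C7 is doubly bonded to C2, and C2 is joined to C1, so the two ring alkenes are neighbours. The reaction as drawn is `O=C(C(F)(F)F)[C:7]1=[CH:2][CH:1]=[CH:8][CH2:5][S:6](=O)(=O)[CH2:4]1>>O=C(C(F)(F)F)[C:7](/[CH:2]=[CH:1]\[CH:8]=[CH2:5])=[CH2:4].O=[S:6]=O`. The step drawn here, read from left to right, is a cheletropic loss of sulfur dioxide from a 2,7-dihydrothiepine 1,1-dioxide to a hexa-1,3,5-triene whose middle double bond is cis along the chain.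

Comparing the two sides, C5-S6 and C4-S6 break, and the sulfur leaves with its two oxygens as a molecule of its own. C5-C8 rises to a double bond, C1-C2 rises to a double bond, and C7-C4 rises to a double bond. C8-C1 drops to a single bond, and C2-C7 drops to a single bond. The trifluoroacetyl group stays on C7.

The saddle point and the minima on both sides were optimised at B3LYP-D3(BJ)/def2-SVP. Two further levels, B3LYP/def2-SVP and ωB97X-D/def2-TZVP, enter as single points on those structures. How high is the barrier at the geometry's own level? What does the same saddle point give at each of the other two, and how far do those figures stand from the first? Barriers are counted from the reactant at its lowest located minimum; unless something else is named they are given in electronic energy, in the gas phase, at B3LYP-D3(BJ)/def2-SVP. The step has a barrier of 22.1 kcal/mol in electronic energy above the reactant at its lowest located minimum at B3LYP-D3(BJ)/def2-SVP in the gas phase. The same structures carry a barrier of 20.5 kcal/mol in electronic energy above the reactant at its lowest located minimum at B3LYP/def2-SVP//B3LYP-D3(BJ)/def2-SVP in the gas phase. The calculation also yields a barrier of 37.3 kcal/mol in electronic energy above the reactant at its lowest located minimum at ωB97X-D/def2-TZVP//B3LYP-D3(BJ)/def2-SVP in the gas phase.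

Now the two sides of the step, with `C=C/C=C\C(=C)C(=O)C(F)(F)F` and `O=S=O` on the right. The step carries a reaction energy in electronic energy between the separate, relaxed molecules of the two sides at B3LYP-D3(BJ)/def2-SVP in the gas phase that comes to 16.7 kcal/mol. Its counterpart on the same structures is a reaction energy in electronic energy between the separate, relaxed molecules of the two sides at B3LYP/def2-SVP//B3LYP-D3(BJ)/def2-SVP in the gas phase that comes to 7.4 kcal/mol. A third figure is a reaction energy in electronic energy between the separate, relaxed molecules of the two sides at ωB97X-D/def2-TZVP//B3LYP-D3(BJ)/def2-SVP in the gas phase that comes to 22.9 kcal/mol.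

What separates the barriers from the one at the geometry's own level? Going from B3LYP-D3(BJ)/def2-SVP to B3LYP/def2-SVP//B3LYP-D3(BJ)/def2-SVP, in electronic energy in the gas phase, lowers the barrier, counted from the reactant at its lowest located minimum, by 1.6 kcal/mol. For the remaining level, going from B3LYP-D3(BJ)/def2-SVP to ωB97X-D/def2-TZVP//B3LYP-D3(BJ)/def2-SVP, in electronic energy in the gas phase, raises the barrier, counted from the reactant at its lowest located minimum, by 15.2 kcal/mol.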